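`C[C:1]1=[C:4](c2c(F)c(F)c(F)c(F)c2F)[CH2:6][O:2][S@:9](=O)[CH2:5]1>>C[C:1]([C:4](c1c(F)c(F)c(F)c(F)c1F)=[CH2:6])=[CH2:5].O=[S:9]=[O:2]`

`C[C:1]1=[C:4](c2cccc([N+](=O)[O-])c2)[CH2:6][O:2][S@:9](=O)[CH2:5]1>>C[C:1]([C:4](c1cccc([N+](=O)[O-])c1)=[CH2:6])=[CH2:5].O=[S:9]=[O:2]`

The two reactions shown share their class: either one, taken from left to right as drawn, is a retro-hetero-Diels-Alder loss of sulfur dioxide from a sultine to a diene.

One group is changed between the pentafluorophenyl member and the 3-nitrophenyl member: the aryl ring on C4. In the pentafluorophenyl member, that ring carries fluorine on all five of its free positions. In the 3-nitrophenyl member, it carries one nitro group at the meta position and hydrogen on the other four.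

The left-hand side of each reaction holds one molecule, a six-membered ring of C1, C4, C6, O2, S9 and C5. It has a double bond between C1 and C4, a methyl group on C1, and a second oxygen on S9, outside the ring. The right-hand side holds two molecules: an open-chain diene with C5 and C6 as its methylene ends, and sulfur dioxide, made up of S9, O2 and that second oxygen.

Two bonds are gone in both reactions: C5-S9 breaks and C6-O2 breaks, which opens the ring. C5-C1 rises to a double bond. C4-C6 rises to a double bond. O2-S9 rises to a double bond. C1-C4 drops to a single bond.

The changed ring sits directly on C4 on both sides, and C4 is an atom whose bonds change. On the left-hand side, C4 is a ring atom bonded to C1 and C6; on the right-hand side, it is an inner carbon of the diene. The fluorines and the nitro group stand further off, on the aryl ring.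

The reaction energies compared come from the single level B3LYP-D3(BJ)/def2-SVP, for the gas phase; right-hand side less left-hand side, taken between the separate, relaxed molecules of the two sides: that is either member's reaction energy; the same structures, optimised at B3LYP-D3(BJ)/def2-SVP, are used for both kinds of energy, and the harmonic frequencies come from that level; lower means more negative or less positive, and a lower member is named only where the two differ by more than 1.0 kcal/mol; in the free energies the temperature is 298.15 K and each molecule is an ideal gas at 1 atm; two product molecules have more free motion than the one reactant had, and only the free energy counts that gain of entropy.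

In electronic energy the reaction energy of the pentafluorophenyl member is 17.6 kcal/mol and that of the 3-nitrophenyl member 16.5 kcal/mol: a difference of 1.1 kcal/mol, and the 3-nitrophenyl member lies lower.

Taken in free energy, the reaction energy is 1.1 kcal/mol in the pentafluorophenyl member's case and 0.8 kcal/mol in the 3-nitrophenyl member's; with a difference of 0.3 kcal/mol no lower member is named.

On paper, the 3-nitrophenyl member's reaction forwards and the pentafluorophenyl member's backwards add up to an exchange, whose energy is the 3-nitrophenyl member's reaction energy less the pentafluorophenyl member's.

On going from electronic energy to free energy the reaction energy of the pentafluorophenyl member shifts by -16.5 kcal/mol, the one of the 3-nitrophenyl member by -15.7 kcal/mol: the difference goes from -1.1 kcal/mol to -0.3 kcal/mol, a change of 0.8 kcal/mol.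

In this class, where 240 pairs of 221 reactions are counted, this change of the kind of energy shifts a reaction energy by 16.3 kcal/mol and the difference within a pair by 0.4 kcal/mol, median sizes; in eight pairs out of ten the difference changes by at most 0.7 kcal/mol; 132 pairs can be ranked in electronic energy, and in free energy the ranking is unchanged in 121, reversed in none and lost, as too close, in 11; this pair was itself counted.

For a pair of the class that was not counted, no correction is applied: the difference in electronic energy is taken over in free energy, and eight times out of ten that misses by 0.7 kcal/mol or less; the lower member stays the lower in 121 of 132 pairs that can be ranked; single reaction energies are shifted at least twice as much, 16.3 kcal/mol against 0.4 kcal/mol in the median; the 0.7 kcal/mol reflects how the differences scatter, not how accurate the harmonic treatment is.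

For this pair the rule is off by 0.8 kcal/mol, a miss outside the 0.7 kcal/mol that covers eight pairs in ten; the ranking that can be given in electronic energy, with the 3-nitrophenyl member lower, is too close to call in free energy.

How often such an estimate holds was counted on some computed cases of the class; for further cases it may hold less often.

Oxidised sulfur needs a larger basis than def2-SVP. B3LYP-D3(BJ)/def2-SVP puts the electronic reaction energies too high: on the same geometries ωB97M-V/def2-TZVP gives +10.6 kcal/mol for the pentafluorophenyl member and +10.0 kcal/mol for the 3-nitrophenyl member. In free energy that makes -5.9 kcal/mol for the pentafluorophenyl member and -5.7 kcal/mol for the 3-nitrophenyl member, which is downhill, not uphill.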